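What can be read off the structures before anything is computed? The reaction as drawn is `[SH-:9].C#C[CH2:6][N+:1](C)(C)C>>C#C[CH2:6][SH:9].C[N:1](C)C`. C6 is a methylene carbon joined to the carbon of a triple bond on one side and to N1 on the other. N1 carries three methyl groups and a formal positive charge. S9 is a lone sulfur with one hydrogen and a formal negative charge. On the right both charges are gone: S9 sits on C6 in a neutral thiol, and N1 is a neutral amine with its three methyl groups. S9-C6 forms and C6-N1 breaks. The step drawn here, read from left to right, is a bimolecular nucleophilic substitution at an onium salt by an anion.

What should the barrier be, from the structures alone? The forecaster reasoned that the amine would leave as a neutral molecule and that this would make a good leaving group. It argued that attraction between anion and cation would ease the approach even in a polar medium. It thought that the triple bond next to C6 would delocalize charge at the transition structure and lower the barrier. The forecaster judged the soft, polarizable sulfur anion well suited to this carbon. And the overall energy? Two neutrals would lose some of the stabilisation that the medium gives a pair of ions. The forecaster reasoned that the new carbon-sulfur bond would be strong and that shedding the charge on nitrogen would be favourable. It expected a clearly exothermic step.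

Before any barrier means anything, its terms have to be fixed. What follows is electronic energy at ωB97M-V/def2-TZVP on geometries from B3LYP-D3(BJ)/ma-def2-SVP (with p functions on hydrogen) in a conductor-like polarizable continuum model of acetonitrile, with each barrier counted from the separated molecules, wherever nothing else is named; the geometries were optimised in that medium too. How high, then, is the saddle point? The calculation finds a 24.9 kcal/mol barrier above the separated molecules, in electronic energy at ωB97M-V/def2-TZVP//B3LYP-D3(BJ)/ma-def2-SVP (with p functions on hydrogen) in a conductor-like polarizable continuum model of acetonitrile. The blind forecast of 12.0 kcal/mol for the barrier in electronic energy above the separated molecules at ωB97M-V/def2-TZVP//B3LYP-D3(BJ)/ma-def2-SVP (with p functions on hydrogen) in a conductor-like polarizable continuum model of acetonitrile came out 12.9 kcal/mol too low.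

Is that bare number the one to trust? Counting zero-point energy, the calculation has a 22.8 kcal/mol barrier above the separated molecules, in electronic energy with zero-point energy at ωB97M-V/def2-TZVP//B3LYP-D3(BJ)/ma-def2-SVP (with p functions on hydrogen) in a conductor-like polarizable continuum model of acetonitrile. The enthalpy of activation is the enthalpy difference between the transition state and the starting molecules, which takes in the electronic energy, the zero-point energy and the thermal energy at a given temperature. For this step the climb comes out as a 23.0 kcal/mol barrier above the separated molecules, in enthalpy at ωB97M-V/def2-TZVP//B3LYP-D3(BJ)/ma-def2-SVP (with p functions on hydrogen) in a conductor-like polarizable continuum model of acetonitrile. What does free energy make of it? The saddle point stands at a 30.4 kcal/mol barrier above the separated molecules, in free energy (harmonic, 1 atm) at ωB97M-V/def2-TZVP//B3LYP-D3(BJ)/ma-def2-SVP (with p functions on hydrogen) in a conductor-like polarizable continuum model of acetonitrile. How much hangs on the low modes? Their treatment after Grimme gives a 30.9 kcal/mol barrier above the separated molecules, in free energy (low modes after Grimme, 1 atm) at ωB97M-V/def2-TZVP//B3LYP-D3(BJ)/ma-def2-SVP (with p functions on hydrogen) in a conductor-like polarizable continuum model of acetonitrile. And the standard state? The harmonic treatment then gives a 28.5 kcal/mol barrier above the separated molecules, in free energy (harmonic, 1 M) at ωB97M-V/def2-TZVP//B3LYP-D3(BJ)/ma-def2-SVP (with p functions on hydrogen) in a conductor-like polarizable continuum model of acetonitrile. With the low modes after Grimme the same change gives a 29.0 kcal/mol barrier above the separated molecules, in free energy (low modes after Grimme, 1 M) at ωB97M-V/def2-TZVP//B3LYP-D3(BJ)/ma-def2-SVP (with p functions on hydrogen) in a conductor-like polarizable continuum model of acetonitrile.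

The same suspicion falls on where the count begins. A second count gives a 31.4 kcal/mol barrier above the complex of the two partners, in electronic energy at ωB97M-V/def2-TZVP//B3LYP-D3(BJ)/ma-def2-SVP (with p functions on hydrogen) in a conductor-like polarizable continuum model of acetonitrile. Its counterpart with the low modes after Grimme is a 29.2 kcal/mol barrier above the complex of the two partners, in free energy (low modes after Grimme, 1 atm) at ωB97M-V/def2-TZVP//B3LYP-D3(BJ)/ma-def2-SVP (with p functions on hydrogen) in a conductor-like polarizable continuum model of acetonitrile. How far apart do the two zeros lie? Counted from the complex of the two partners the barrier in electronic energy at B3LYP-D3(BJ)/ma-def2-SVP (with p functions on hydrogen) in a conductor-like polarizable continuum model of acetonitrile is 4.9 kcal/mol higher than counted from the separated molecules. One caution: in a basis of this size each partner borrows the other's basis functions once the two are close, which lowers the complex and the transition state by a few kcal/mol against the separated molecules (basis-set superposition).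

Where does the step lead? The two sides show a -6.5 kcal/mol reaction energy between the separate, relaxed molecules of the two sides, in electronic energy at ωB97M-V/def2-TZVP//B3LYP-D3(BJ)/ma-def2-SVP (with p functions on hydrogen) in a conductor-like polarizable continuum model of acetonitrile. The blind forecast of -24.0 kcal/mol for the reaction energy in electronic energy between the separate, relaxed molecules of the two sides at ωB97M-V/def2-TZVP//B3LYP-D3(BJ)/ma-def2-SVP (with p functions on hydrogen) in a conductor-like polarizable continuum model of acetonitrile came out 17.5 kcal/mol too low. The path itself has a -2.8 kcal/mol reaction energy between the minima at the two ends of the path, in electronic energy at ωB97M-V/def2-TZVP//B3LYP-D3(BJ)/ma-def2-SVP (with p functions on hydrogen) in a conductor-like polarizable continuum model of acetonitrile. Its two ends also show a -0.2 kcal/mol reaction energy between the minima at the two ends of the path, in electronic energy at B3LYP-D3(BJ)/ma-def2-SVP (with p functions on hydrogen) in a conductor-like polarizable continuum model of acetonitrile.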